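Look at `[O:2]=[C:1]1[CH2:9][CH2:7][CH2:4][CH2:3]1` and put yourself in the seat of somebody who has only the drawing. The forecaster thought at once of how much has to be given up: three carbon-carbon single bonds of the ring, C1-C9, C7-C4 and C1-C3, break, and what stands on the other side is `[O:2]=[C:1]1[CH2:9][CH2:7][CH2:4][CH2:3]1>>[CH2:9]=[CH2:7].[CH2:3]=[CH2:4].[O+:2]#[C-:1]`. The forecaster reasoned that the reacting carbons carry only hydrogens, so that nothing would steady whatever builds up on them; that premise is mistaken for C1, which bears the oxygen and no hydrogen. It reasoned further that the ring should give poor orbital overlap for cleaving three bonds at once, and that the barrier should therefore be very high. It thought that the kind of functional and the small basis would take a little off such a barrier, and it trimmed its guess accordingly.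

What about the geometry? The forecaster argued from the symmetry of the molecule that both bonds to C1 should be stretched considerably, and it allowed that the two stretches might differ slightly. And the look of the transition state? The forecaster judged the step to be strongly endothermic, so it expected a late saddle point, with the carbon pairs close to the shape of the alkenes they are to become.

The data set of Grambow, Pattanaik and Green reports no path followed down from this saddle point; it checked that the motion of the imaginary mode fits the bonds that change. The saddle point and the energies at B97-D3/def2-mSVP are the set's: electronic energies in the gas phase, each side as the set optimised it, the molecules of a side together as one complex. Ours, at B3LYP-D3(BJ)/def2-SVP on the set's geometries, are the bond orders (Wiberg, IAO basis), the IAO charges and any energy named at that level.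

Now you can set the pictures side by side, one bond at a time. Take the two bonds that hold the carbonyl carbon in the ring. The optimised reactant has C1-C9 at 1.54 Å in the reactant, and the saddle point has C1-C9 at 2.27 Å at the transition state. On this length, the forecast of 2.20 Å for C1-C9 was 0.07 Å too short, which counts as a hit. Its partner on the other side of C1 appears as C1-C3 at 1.54 Å in the reactant and as C1-C3 at 2.05 Å at the transition state. The forecast of 2.15 Å for C1-C3 was 0.10 Å too long, which counts as a hit. Where does the third breaking bond stand? Opposite the carbonyl group you find C7-C4 at 1.55 Å in the reactant and C7-C4 at 2.38 Å at the transition state.

How far has each bond come in bond order? For the two bonds at C1, C1-C9 has made 70% of its change in bond order, and C1-C3 has made 61% of its change in bond order. For the bond across the ring, C7-C4 has made 71% of its change in bond order. The bonds that gain order show up at the saddle point as C9-C7 with a bond order of 1.63, C4-C3 with a bond order of 1.56 and O2-C1 with a bond order of 2.28. Over the breaking bonds, on average the three breaking bonds stand at 67% of their change in bond order. As for where the transition state lies, the blind forecast that the transition state would be late holds: the saddle point is late.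

That leaves the energies. What does the whole fragmentation cost? The calculation gives a reaction energy of 51.3 kcal/mol. For the way back you read a reverse barrier of 20.3 kcal/mol above the products' complex. And how high is the climb in the forward direction? The saddle point stands for a barrier of 71.6 kcal/mol above the reactant. Against that number, the blind forecast of 98.0 kcal/mol for the barrier was 26.4 kcal/mol too high.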